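Question: for the rearrangement `C/[C:1]([C:3](=O)[C:8](N)=O)=[CH:9]/N>>C[C:1](=[C:3]=O)[CH:9](N)[C:8](N)=O`, what would someone who sees only the structures forecast for the transition state and the barrier, and what does the calculation give?

The forecaster thought at once of a shift of the carbamoyl carbon C8 away from the ketone carbon C3 and onto the enamine carbon C9, with C1 as the pivot. The forecaster reasoned that the amino group on C9 should make that carbon a good donor (a mistake, since in an enamine the donor carbon is the far one, here C1), and that C8 should be a good acceptor beside the ketone. It reasoned that this supposed pairing should bring the barrier down somewhat. The forecaster argued that a four-centre acyl migration would still be costly, since the migrating carbon would have to bridge two centres at once. It thought that the ketene product would be poor in stability and that its formation would destroy the conjugation of the reactant. The forecaster concluded that the transition state should therefore be late. The forecaster pictured C8 as already well attached to C9, and it pictured the old bond to C3 as clearly stretched. The new bond was expected to be the shorter of the two.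

The drawn structures give the frame. In the reactant `C/[C:1]([C:3](=O)[C:8](N)=O)=[CH:9]/N` the carbon C8 is bonded to C3. In the product `C[C:1](=[C:3]=O)[CH:9](N)[C:8](N)=O` it is bonded to C9. Between the two pictures C8-C9 forms and C3-C8 breaks. C3-C1 rises to a double bond, which makes the ketene unit, and C1-C9 drops to a single bond. The reacting atoms C8, C3, C1 and C9 close a ring of four atoms at the transition state.

For the geometry of that ring the calculation gives C8-C9 at 2.18 Å and C3-C8 at 2.12 Å at the transition state. A word on definitions comes next: bond orders are Wiberg bond orders in the IAO basis and charges are IAO charges, at B3LYP-D3(BJ)/def2-SVP on the data set's geometries. At the saddle point the calculation finds a C8-C9 bond order of 0.32 at the transition state and a C3-C8 bond order of 0.33. The two bonds of the backbone show a C3-C1 bond order of 1.51 and a C1-C9 bond order of 1.10. On how far each of the two outer bonds stands: C8-C9 stands at 35% of its change in bond order, and C3-C8 stands at 64% of its change in bond order. As a mean, on average the two forming and breaking bonds stand at 50% of their change in bond order. The calculation also gives a synchronicity of 0.70 at the transition state.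

Now the energies, with their convention stated once: unless something else is named, an energy here is an electronic energy at B3LYP-D3/TZVP in the gas phase, and a barrier is counted from the reactant as the data set optimised it on its own. The energies are the RGD1 data set's own, at B3LYP-D3/TZVP; the set assigned the saddle point to this reaction with a trained classifier and reports no path followed from it at a DFT level; bond orders and charges are ours, at B3LYP-D3(BJ)/def2-SVP on the data set's geometries. For the forward step the calculation gives a 67.7 kcal/mol barrier in electronic energy at B3LYP-D3/TZVP in the gas phase (above the reactant as the data set optimised it on its own). For the balance between the two sides it gives a reaction energy of 17.9 kcal/mol in electronic energy at B3LYP-D3/TZVP in the gas phase (between the molecules of the two sides, each as the data set optimised it on its own). For the back reaction it gives a 49.8 kcal/mol reverse barrier in electronic energy at B3LYP-D3/TZVP in the gas phase (above the product as the data set optimised it on its own).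

The verdicts are taken item by item. On the forming bond, the blind forecast of 1.90 Å for C8-C9 at the transition state came out 0.28 Å too short. On the breaking bond, the forecast of 2.05 Å for C3-C8 came out 0.07 Å too short, which counts as a hit. On the position of the saddle point, the blind forecast that the transition state would be late does not hold: the saddle point is central. On the height, the blind forecast of 38.0 kcal/mol for the barrier in electronic energy at B3LYP-D3/TZVP in the gas phase (above the reactant as the data set optimised it on its own) came out 29.7 kcal/mol too low.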